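In the step `C[C:3](=[O:8])[SiH2:1]c1ccc(F)cc1>>C[C:3][O:8][SiH2:1]c1ccc(F)cc1`, how high is the barrier, and what does the transition state look like?

The forecaster's first thought on seeing the structures was that Si1 should bridge C3 and O8 at the transition state. The forecaster pictured the oxygen lone pair reaching toward silicon as the Si1-C3 bond stretched.

The step drawn here, read from left to right, is a 1,2-shift of silicon from carbon to oxygen in an acylsilane.

Let us go through the drawing slowly, since everything starts there. On the left, C3 carries a methyl group, a double bond to O8 and Si1. Si1 carries two hydrogens and a benzene ring with fluorine para to silicon. On the right, Si1 sits on O8, and C3 keeps only the methyl group and O8. Count the neighbours of C3: three on the left, two on the right. So Si1-O8 forms, Si1-C3 breaks and C3-O8 drops to a single bond. The methyl group and the ring are drawn alike on both sides, so neither of them holds a bond that changes.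

From here the forecaster reasoned that a large and polarisable silicon could hold a partial bond to both atoms at once. The forecaster judged the product end to be high in energy. It concluded that a step climbing to such an end should have a late transition state. A late transition state should have the Si1-C3 bond much lengthened and the Si1-O8 bond fairly short. The forecaster argued that breaking a strong silicon-carbon bond while creating a two-coordinate carbon would be costly. It expected a barrier that reflected that cost.

Now to the calculation, one item at a time, and the breaking bond is the place to begin. The path opens with an Si1-C3 distance of 1.95 Å at the reactant end of the path, and next comes an Si1-C3 distance of 2.09 Å at the transition state. The forecast of 2.25 Å for Si1-C3 was 0.16 Å too long.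

The forming bond is next. Read from the product side, the path shows an Si1-O8 distance of 1.74 Å at the product end of the path, and then an Si1-O8 distance of 1.81 Å at the transition state. For this bond, the forecast of 1.95 Å for Si1-O8 was 0.14 Å too long, which counts as a hit.

That settles the distances, so the next question concerns the bonding itself. By bond order is meant the Wiberg bond order in the IAO basis, by charge the IAO charge, at B3LYP-D3(BJ)/def2-SVP. How far has each bond come? The optimised structure has an Si1-O8 bond order of 0.48 at the transition state, an Si1-C3 bond order of 0.41 and a C3-O8 bond order of 1.57. Si1-O8 stands at 69% of its change in bond order, and Si1-C3 stands at 56% of its change in bond order. The two forming and breaking bonds have made 63% of their change in bond order on average, and the calculation reports a synchronicity of 0.90 at the transition state. As to where the saddle point lies along the path, the blind forecast that the transition state would be late holds: the saddle point is late.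

The charges can be read atom by atom, each at the two points of the path. Silicon comes first. The calculation sets Si1 with a charge of 0.69 e at the reactant end of the path beside Si1 with a charge of 0.94 e at the transition state. The carbon atom comes with C3 with a charge of 0.15 e at the reactant end of the path and C3 with a charge of 0.05 e at the transition state. The oxygen atom comes with O8 with a charge of -0.37 e at the reactant end of the path and O8 with a charge of -0.45 e at the transition state.

Now to the energies, which we have kept for the end of the answer. Barriers are counted from the reactant at its lowest located minimum; unless something else is named they are given in free energy (harmonic, 1 M), in the gas phase, at ωB97M-V/def2-TZVP//B3LYP-D3(BJ)/def2-SVP. The step as a whole carries a reaction energy of 25.1 kcal/mol in free energy (harmonic, 1 M) between the separate, relaxed molecules of the two sides at ωB97M-V/def2-TZVP//B3LYP-D3(BJ)/def2-SVP in the gas phase.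

The surroundings are worth a look before the barrier itself. Going from the gas phase to the SMD (solvation model based on density) continuum model of acetonitrile at B3LYP-D3(BJ)/def2-SVP, in electronic energy, moves the barrier, counted from the reactant at its lowest located minimum, by 0.7 kcal/mol, which counts as about the same. Going from the gas phase to the SMD (solvation model based on density) continuum model of toluene at B3LYP-D3(BJ)/def2-SVP, in electronic energy, moves the barrier, counted from the reactant at its lowest located minimum, by 0.5 kcal/mol, which counts as about the same.

That leaves the height of the barrier, the first thing you asked about. The barrier in free energy (harmonic, 1 M) above the reactant at its lowest located minimum in the gas phase, always with the saddle point and the minima on both sides as optimised at B3LYP-D3(BJ)/def2-SVP, comes to 34.7 kcal/mol at B3LYP-D3(BJ)/def2-SVP, 32.6 kcal/mol at B3LYP-D3(BJ)/6-31G(d), 27.2 kcal/mol at M06-2X/def2-TZVP, 34.5 kcal/mol at ωB97X-D/def2-SVP and 27.0 kcal/mol at ωB97M-V/def2-TZVP. The blind forecast of 29.0 kcal/mol for the barrier in free energy (harmonic, 1 M) above the reactant at its lowest located minimum at ωB97M-V/def2-TZVP//B3LYP-D3(BJ)/def2-SVP in the gas phase was 2.0 kcal/mol too high, which counts as a hit.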